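How does the step `FC(F)(F)[C@@H:9]([CH2:1][CH:3]=[CH2:7])[C:6](F)=[CH2:8]>>FC(F)(F)/[CH:9]=[C:6](\F)[CH2:8][CH2:7][CH:3]=[CH2:1]` run, bond by bond, and how high is its barrier?

In the reactant, C9 carries the trifluoromethyl group and is bonded to C1 and C6. C6 carries a fluorine and is double-bonded to the methylene end C8. C1 is a methylene group joined to C3, and C3 is double-bonded to the methylene end C7. As drawn, C7-C8 forms and C1-C9 breaks. C3-C1 rises to a double bond and C9-C6 rises to a double bond, while C7-C3 drops to a single bond and C6-C8 drops to a single bond. The step drawn here, read from left to right, is a Cope rearrangement.

The forecaster expected a clearly exothermic step, since the new double bond C9=C6 would carry more substituents than either double bond of the reactant. Such a step should pass through an early transition state. The forecaster expected C1-C9 to change before C7-C8, because C9 carries the trifluoromethyl group. It reasoned that the fluorine on C6 would lower the barrier. The forecaster expected one concerted stage with no intermediate.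

Now to the path. What follows is electronic energy at B3LYP-D3(BJ)/def2-SVP in the gas phase, with each barrier counted from the minimum at the reactant end of the path, wherever nothing else is named. Bond orders are Wiberg bond orders in the IAO basis. The two bonds to watch are C7-C8 and C1-C9. 26% of the way along the stretch of the path in which the bonds change, the electronic energy at B3LYP-D3(BJ)/def2-SVP in the gas phase lies 24.2 kcal/mol above the minimum at the reactant end of the path; C7-C8 measures 2.34 Å (bond order 0.16), C1-C9 measures 1.81 Å (0.79).

Where does the transition state lie? 50% of the stretch of the path in which the bonds change lies before the transition state. On the position of the saddle point, the blind forecast that the transition state would be early does not hold: at the transition state the two forming and breaking bonds stand, on average, at 49% of their change in bond order; under 40% counts as early and over 60% as late, so it is central; the per cent of the stretch measures something else, the place on the way.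

Which of C1-C9 and C7-C8 changes first? The blind forecast that C1-C9 would change before C7-C8 along the path stays open: the calculation does not settle it. C1-C9 has made half of its change by 49% of the stretch of the path in which the bonds change, and C7-C8 has made half of its change by 52% of that stretch.

How high is the top of the path? The calculation gives a barrier that comes to 39.5 kcal/mol above the minimum at the reactant end of the path, in electronic energy at ωB97M-V/def2-TZVP//B3LYP-D3(BJ)/def2-SVP in the gas phase. Beside it stands a barrier that comes to 33.2 kcal/mol above the minimum at the reactant end of the path, in electronic energy at B3LYP-D3(BJ)/def2-SVP in the gas phase. The blind forecast of 31.0 kcal/mol for the barrier in electronic energy above the minimum at the reactant end of the path at B3LYP-D3(BJ)/def2-SVP in the gas phase was 2.2 kcal/mol too low.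

Regarding the profile as a whole, the blind forecast that the path would run in one stage holds: along the path the bonds change in one stage. At the transition state the reacting atoms form a ring of six atoms, in the chair form.

Back to C7-C8 and C1-C9. 98% of the way along the stretch of the path in which the bonds change, the electronic energy at B3LYP-D3(BJ)/def2-SVP in the gas phase lies 12.3 kcal/mol above the minimum at the reactant end of the path; C7-C8 measures 1.59 Å (bond order 0.93), C1-C9 measures 2.57 Å (0.05). The path goes on beyond the point at 98% of that stretch: the energy there is still 10.9 kcal/mol above the minimum at the product end of the path. The step has a reaction energy that comes to 1.4 kcal/mol between the minima at the two ends of the path, in electronic energy at B3LYP-D3(BJ)/def2-SVP in the gas phase. At this level the step is close to thermoneutral, rather than clearly exothermic as the forecaster expected.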